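`CO[C@@H:8]([CH:3]=[CH2:1])[C@@H:4](C(F)(F)F)[CH:5]=[CH2:9]`

C8 carries a methoxy group and C4 a trifluoromethyl group, and these two carbons are joined by a single bond. A vinyl group made up of C3 and C1 stands on C8, and a second one made up of C5 and C9 stands on C4. The reaction as drawn is `CO[C@@H:8]([CH:3]=[CH2:1])[C@@H:4](C(F)(F)F)[CH:5]=[CH2:9]>>CO/[CH:8]=[CH:3]/[CH2:1][CH2:9]/[CH:5]=[CH:4]/C(F)(F)F`. C1-C9 forms and C8-C4 breaks. C1-C3 drops to a single bond, C5-C9 drops to a single bond, C3-C8 rises to a double bond and C4-C5 rises to a double bond. The step drawn here, read from left to right, is a Cope rearrangement. At the transition state the reacting atoms form a ring of six atoms, in a chair.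

From the structures one would expect a barrier below that of the bare parent diene. The forecaster reasoned that a bond between two substituted carbons was already weakened. The methoxy group should stabilize the developing allylic character at C8. The trifluoromethyl group should pull electron density toward C4 and should give the transition state a push-pull polarization. The forecaster expected the product to lie clearly below the reactant in energy. It reasoned that two terminal vinyl groups would become two internal trans alkenes. The enol ether among them should gain from conjugation with the oxygen lone pair. The forecaster assumed that moving the trifluoromethyl group onto an alkene was roughly neutral.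

How high is the climb? Here the level is ωB97M-V/def2-TZVP//B3LYP-D3(BJ)/def2-SVP in the gas phase, energies are told in electronic energy and a barrier is measured from the reactant at its lowest located minimum, save where something else is named. The calculation gives a barrier that comes to 37.2 kcal/mol in electronic energy above the reactant at its lowest located minimum at ωB97M-V/def2-TZVP//B3LYP-D3(BJ)/def2-SVP in the gas phase. The blind forecast of 27.0 kcal/mol for the barrier in electronic energy above the reactant at its lowest located minimum at ωB97M-V/def2-TZVP//B3LYP-D3(BJ)/def2-SVP in the gas phase came out 10.2 kcal/mol too low.

Zero-point energy is the vibrational energy that a molecule keeps even in its lowest vibrational state. With it comes a barrier that comes to 36.5 kcal/mol in electronic energy with zero-point energy above the reactant at its lowest located minimum at ωB97M-V/def2-TZVP//B3LYP-D3(BJ)/def2-SVP in the gas phase. Enthalpy brings a barrier that comes to 35.8 kcal/mol in enthalpy above the reactant at its lowest located minimum at ωB97M-V/def2-TZVP//B3LYP-D3(BJ)/def2-SVP in the gas phase. The barrier, counted from the reactant at its lowest located minimum, falls by 1.4 kcal/mol when enthalpy takes the place of electronic energy at B3LYP-D3(BJ)/def2-SVP in the gas phase. The next kind of energy yields a barrier that comes to 38.0 kcal/mol in free energy (harmonic, 1 atm) above the reactant at its lowest located minimum at ωB97M-V/def2-TZVP//B3LYP-D3(BJ)/def2-SVP in the gas phase. The treatment of the low modes leaves a barrier that comes to 37.4 kcal/mol in free energy (low modes after Grimme, 1 atm) above the reactant at its lowest located minimum at ωB97M-V/def2-TZVP//B3LYP-D3(BJ)/def2-SVP in the gas phase. The change of standard state yields a barrier that comes to 38.0 kcal/mol in free energy (harmonic, 1 M) above the reactant at its lowest located minimum at ωB97M-V/def2-TZVP//B3LYP-D3(BJ)/def2-SVP in the gas phase. Its counterpart is a barrier that comes to 37.4 kcal/mol in free energy (low modes after Grimme, 1 M) above the reactant at its lowest located minimum at ωB97M-V/def2-TZVP//B3LYP-D3(BJ)/def2-SVP in the gas phase.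

A second starting point is the minimum at the reactant end of the path. From there the calculation arrives at a barrier that comes to 34.2 kcal/mol in electronic energy above the minimum at the reactant end of the path at ωB97M-V/def2-TZVP//B3LYP-D3(BJ)/def2-SVP in the gas phase.

The step leads on to the product. The path shows a -9.2 kcal/mol reaction energy in electronic energy between the minima at the two ends of the path at B3LYP-D3(BJ)/def2-SVP in the gas phase. It also shows a -8.1 kcal/mol reaction energy in electronic energy between the minima at the two ends of the path at ωB97M-V/def2-TZVP//B3LYP-D3(BJ)/def2-SVP in the gas phase. The step has a -5.5 kcal/mol reaction energy in electronic energy between the reactant and the product, each at its lowest located minimum at ωB97M-V/def2-TZVP//B3LYP-D3(BJ)/def2-SVP in the gas phase. The blind forecast of -11.0 kcal/mol for the reaction energy in electronic energy between the reactant and the product, each at its lowest located minimum at ωB97M-V/def2-TZVP//B3LYP-D3(BJ)/def2-SVP in the gas phase came out 5.5 kcal/mol too low.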